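`C[C@@H:6]1[N:1]=[N:8][CH2:3][CH:4]=[C:2]1Cl>>C/[CH:6]=[C:2](\Cl)[CH:4]=[CH2:3].[N:1]#[N:8]`

`C[C@H:6]1[N:1]=[N:8][CH2:3][CH:4]=[C:2]1C1OCCO1>>C/[CH:6]=[C:2](\C1OCCO1)[CH:4]=[CH2:3].[N:1]#[N:8]`

Each of the two reactions drawn here, read from left to right, is a retro-Diels-Alder loss of dinitrogen from a 3,6-dihydropyridazine to a diene.

Both the chloro member and the 1,3-dioxolan-2-yl member start from the same kind of six-membered ring, which holds two adjacent nitrogen atoms joined by a double bond and one carbon-carbon double bond. Round the ring the atoms run C6, N1, N8, C3, C4, C2, and C2 is bonded back to C6. C6 carries a methyl group and a hydrogen, C3 is a methylene carbon, and C4 carries one hydrogen. In both members, C6-N1 breaks and C3-N8 breaks in the same step, and the drawing shows no bond forming between atoms that were apart. C6-C2 rises to a double bond, C4-C3 rises to a double bond, C2-C4 drops to a single bond, and N8-N1 rises to a triple bond. The one group that differs stands on C2: a chlorine atom in the chloro member, and in the 1,3-dioxolan-2-yl member a five-membered ring with two oxygen atoms, attached through the carbon between them. C2 is neither end of a breaking bond; it lies next to C6, which is an end of one. The products are dinitrogen, from N1 and N8, and an open-chain diene with C3 as its terminal methylene carbon, the methyl group on C6 and the varied group on C2.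

All barriers here are electronic energies in the gas phase; for either member a barrier is the height above the reactant at its lowest located minimum; the geometries come from B3LYP-D3(BJ)/def2-SVP for both levels; which barrier is the lower is said only for gaps over 1.0 kcal/mol. At B3LYP/def2-SVP the barrier is 8.1 kcal/mol for the chloro member and 9.2 kcal/mol for the 1,3-dioxolan-2-yl member; the gap is 1.1 kcal/mol, and the lower barrier is the chloro member's. At B3LYP-D3(BJ)/def2-SVP one finds a barrier of 8.3 kcal/mol for the chloro member and of 9.2 kcal/mol for the 1,3-dioxolan-2-yl member, a gap of 0.9 kcal/mol: too close to call. Going from B3LYP/def2-SVP to B3LYP-D3(BJ)/def2-SVP, the barrier of the chloro member moves by +0.2 kcal/mol, that of the 1,3-dioxolan-2-yl member by 0.0 kcal/mol; the gap between the two, counted as the 1,3-dioxolan-2-yl member's barrier less the chloro member's, changes from +1.1 kcal/mol to +0.9 kcal/mol, by 0.2 kcal/mol. Among 315 counted pairs that 253 reactions of the class form, by size, the median move is 0.4 kcal/mol for a barrier and 0.3 kcal/mol for a gap, and eight gaps of ten move by 0.8 kcal/mol or less; among the 159 pairs with a called gap at B3LYP/def2-SVP the order is the same at B3LYP-D3(BJ)/def2-SVP for 128, the other way round for 1 and too close to call for 30; this pair is one of those counted. Turning to a further pair of the class, the gap at B3LYP/def2-SVP carries over to B3LYP-D3(BJ)/def2-SVP as it is, within 0.8 kcal/mol in eight cases of ten; the barriers themselves move somewhat further: 0.4 kcal/mol in the median against 0.3 kcal/mol, less than twice as far; these numbers are on the change of level alone, not on how true either level is. Here the gap moves by 0.2 kcal/mol, which is within the allowance of 0.8 kcal/mol; the pair's order, called at B3LYP/def2-SVP, comes too close to call at B3LYP-D3(BJ)/def2-SVP.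

How often such an estimate holds was counted on some computed cases of the class; for further cases it may hold less often.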